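Student: How high is the barrier for splitting `CC(=O)NCN` into `[H]/N=C\N` and `CC=O`, and what does each level of theory give for it?

Tutor: Let us begin with the groups around the reacting atoms, which you can read from the labelled reaction `C[C:2](=O)[NH:3][CH2:8]N>>[H]/[N:3]=[CH:8]\N.C[CH:2]=O`. C2 is the carbonyl carbon of an acetyl group: it bears a methyl group, a doubly bonded oxygen and the amide nitrogen N3. N3 carries one hydrogen and is joined on its other side to the methylene carbon C8. C8 holds a free amino group and the hydrogen H8.

Now compare the two sides. In the aldehyde, the former H8 sits on C2, so C2-H8 forms and C8-H8 breaks. The acetyl group leaves the nitrogen, so N3-C2 breaks. What remains is an amidine, in which C8-N3 rises to a double bond. The four reacting atoms C2, N3, C8 and H8 form a ring of four atoms at the transition state, with the hydrogen passing from one carbon across to the other.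

That leaves the energy questions. How high is the saddle point above the starting amide? What do the other levels give on the same optimised structures?

A word on conventions comes before any value: unless something else is named, an energy here is an electronic energy at B3LYP-D3(BJ)/def2-SVP in the gas phase, and a barrier is counted from the minimum at the reactant end of the path.

For the climb out of the reactant minimum, the calculation finds that with the saddle point and the minima on both sides kept as optimised at B3LYP-D3(BJ)/def2-SVP, the barrier in electronic energy above the minimum at the reactant end of the path in the gas phase comes to 66.9 kcal/mol at B3LYP-D3(BJ)/def2-SVP, 67.4 kcal/mol at B3LYP/def2-SVP and 69.7 kcal/mol at M06-2X/def2-TZVP.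

The reaction energy is a separate matter. The geometry's own level yields a 20.0 kcal/mol reaction energy in electronic energy between the minima at the two ends of the path at B3LYP-D3(BJ)/def2-SVP in the gas phase. Next to it stands a 19.5 kcal/mol reaction energy in electronic energy between the minima at the two ends of the path at B3LYP/def2-SVP//B3LYP-D3(BJ)/def2-SVP in the gas phase. The third level has a 20.6 kcal/mol reaction energy in electronic energy between the minima at the two ends of the path at M06-2X/def2-TZVP//B3LYP-D3(BJ)/def2-SVP in the gas phase.

Now the shifts in the barrier, in the same order of levels. Set against B3LYP-D3(BJ)/def2-SVP, B3LYP/def2-SVP//B3LYP-D3(BJ)/def2-SVP moves the barrier, counted from the minimum at the reactant end of the path, by 0.4 kcal/mol, which counts as about the same, both in electronic energy in the gas phase. Set against B3LYP-D3(BJ)/def2-SVP, M06-2X/def2-TZVP//B3LYP-D3(BJ)/def2-SVP raises the barrier, counted from the minimum at the reactant end of the path, by 2.7 kcal/mol, both in electronic energy in the gas phase.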